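In `C[c:4]1[n:2][n:1][cH:11][n:5][n:3]1` a methyl group sits on C4 and a hydrogen on C11, and each of these two carbons has two ring nitrogens as neighbours: N2 and N3 at C4, N1 and N5 at C11. In `COC(=O)[C:7](CO)=[CH2:9]` the double bond runs between C7 and C9: C7 carries a methyl ester group and a hydroxymethyl group, and C9 is a methylene end. The product side is the one molecule `COC(=O)[C@@:7]1(CO)[C@@H:11]2[N:1]=[N:2][C@@:4](C)([N:3]=[N:5]2)[CH2:9]1`. As drawn, from left to right, this step is a Diels-Alder reaction of an azine with an alkene. The left-hand ring is six-membered, with four nitrogen atoms and two carbon atoms, and its partner is an open-chain alkene. Two bonds form. C4-C9 joins the methyl-bearing ring carbon to the methylene end, and C11-C7 joins the hydrogen-bearing ring carbon to the carbon with the ester and hydroxymethyl groups. No bond breaks as drawn. C9-C7 drops to a single bond. C4-N2, C4-N3, N1-C11 and N5-C11 each drop to a single bond. N2-N1 rises to a double bond, and N3-N5 rises to a double bond. On the product side, C4 has the methyl group, N2, N3 and C9 as its four neighbours, and C11 has its hydrogen, N1, N5 and C7. C7 is bonded to C9, C11, the ester carbon and the hydroxymethyl carbon. The product is bicyclic: C4 and C11 are the bridgeheads, linked by three bridges of two atoms each, namely N2 and N1, N3 and N5, and C9 and C7. C4, C7 and C11 are drawn with defined configuration. The geometries come from B3LYP-D3(BJ)/def2-SVP and stay the same at both levels; a reaction energy is the difference between the separate, relaxed molecules of the two sides; electronic energies in the gas phase are used throughout. This step's reaction energy reads -21.8 kcal/mol at B3LYP-D3(BJ)/def2-SVP and -23.8 kcal/mol at ωB97M-V/def2-TZVP, a shift of -2.0 kcal/mol. Over 586 counted steps of this class, the same change of level shifts the reaction energy by -3.8 kcal/mol in the median, by -5.1 kcal/mol to -2.7 kcal/mol in eight of ten; this step, one of those counted, lies over that span. With a further step of this class in hand, the reaction energy at ωB97M-V/def2-TZVP is estimated as the one at B3LYP-D3(BJ)/def2-SVP less 3.8 kcal/mol, give or take 1.3 kcal/mol, that span's farthest reach from its median; the margin tells how well the one level can stand in for the other in this class, not how accurate either is. This step by the rule: -21.8 kcal/mol less 3.8 kcal/mol comes to -25.6 kcal/mol; the calculation at ωB97M-V/def2-TZVP has -23.8 kcal/mol; the difference, 1.8 kcal/mol, is outside the margin.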